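In the reactant of `C#[C:2][C:5](C)(O)[N:4]=[C:9]=O>>C#[C:2][C:9](=O)/[N:4]=[C:5](\C)O`, C5 bears a methyl group, a hydroxyl group, an ethynyl group attached through C2, and the isocyanate group attached through N4. A carbon-carbon bond forms, a carbon-carbon bond breaks, a carbon-nitrogen single bond becomes a double bond and a carbon-nitrogen double bond becomes a single bond: this pattern the step shares with the other members of its class, steps that start from one molecule, all from two public data sets, all recomputed at one level. In the steps of one class the same bonds change and the same ones share an atom; the members have at most 10 non-hydrogen atoms. The reactant is an open-chain molecule, and C5 is a saturated carbon with four non-hydrogen neighbours and no hydrogen of its own. C2 is the inner carbon of the ethynyl group, held by a triple bond to the terminal carbon and by a single bond to C5. N4 stands between the two carbons that exchange roles: a single bond ties it to C5, a double bond to C9. C9 is the central carbon of the isocyanate group, with two neighbours, N4 and an oxygen, each joined to it by a double bond. The ethynyl group changes its carbon: C5-C2 breaks and C9-C2 forms in the same step. C5-N4 rises to a double bond, and C9-N4 drops to a single bond. At the saddle point C2, C5, N4 and C9 form a ring of four atoms. New in the product is a carbon-carbon bond from the alkyne to a carbonyl carbon: C9 now bears the ethynyl group, a doubly bonded oxygen and a single bond to N4, and C5 bears the methyl group, the hydroxyl group and a double bond to N4. The two barriers told here count from the minimum at the reactant end of the path; in this class one molecule passes through the saddle point; all at B3LYP-D3(BJ)/def2-SVP, geometries and harmonic frequencies too, as an ideal gas at 298.15 K and 1 atm. Zero-point energy, thermal enthalpy and entropy all change on the way up; the first two changes, and minus the temperature times the third, make the electronic barrier a free energy of activation. This step's barrier is 53.6 kcal/mol in electronic energy and 53.2 kcal/mol in free energy: a correction of -0.4 kcal/mol. -2.2 kcal/mol is the median correction over 139 of the class's steps, and -4.0 kcal/mol to -0.6 kcal/mol holds four in five of them; the step told here lies over that range. A margin of 1.8 kcal/mol around the electronic barrier less 2.2 kcal/mol took in at least four in five of these steps: keep it for a further step. Applied here the rule yields 51.4 kcal/mol, the calculation 53.2 kcal/mol; that leaves 1.8 kcal/mol, which is inside the margin; the margin is the greater distance from the median to an end of the range, so a step past the end nearer the median may still fall inside it.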